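How would you reason through this step, `C[C:1]([CH:7]=[CH2:8])=[CH2:5].O=[N+]([O-])/[CH:2]=[CH:3]/C(F)(F)F>>C[C:1]1=[CH:7][CH2:8][C@@H:3](C(F)(F)F)[C@H:2]([N+](=O)[O-])[CH2:5]1`, if all you had in front of you were the structures?

The forecaster reasoned that the nitro group and the trifluoromethyl group would both pull strongly on the alkene between them, and that the methyl group should make the diene rich in electrons. You can follow that thought with the drawing in front of you, so let us read the drawing properly.

As drawn, from left to right, this step is a Diels-Alder reaction. Partner A is `[CH2:8]=[CH:7][C:1](=[CH2:5])C`, which bears C1, C5, C7 and C8, and partner B is `O=[N+]([O-])/[CH:2]=[CH:3]/C(F)(F)F`, which bears C2 and C3.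

Read the atoms off the labels one at a time. C1 carries the methyl group and is joined to C7 and to C5. C8 and C5 are the two methylene ends of partner A. C2 carries the nitro group and C3 carries the trifluoromethyl group, and these two carbons share the double bond of partner B. Two bonds form, C8-C3 and C5-C2, and a ring of six atoms closes. C8-C7 drops to a single bond, C1-C5 drops to a single bond and C3-C2 drops to a single bond, while C7-C1 rises to a double bond.

With that in hand, go back to the forecaster's reasoning. The forecaster argued that the nitro group would polarise partner B and make C3 the more electrophilic carbon. It reasoned that C8-C3 should therefore be the shorter of the two forming bonds at the transition state and C5-C2 the longer. The forecaster thought that a nitro group should make partner B a potent reaction partner, but that the second substituent would raise the barrier. It also reasoned that bringing two molecules together would add an entropy cost to the free energy. The forecaster concluded with one estimate of the barrier from these points. The forecaster judged that a strongly exergonic step with long forming bonds should have an early transition state.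

Those are the expectations. Now open the calculation and take one thing at a time, beginning with the geometry of the two forming bonds, the easiest thing to picture.

The optimised structure has C8-C3 measuring 2.17 Å at the transition state. The forecast of 2.15 Å for C8-C3 turned out 0.02 Å too short, which counts as a hit. On the nitro side, the saddle point has C5-C2 measuring 2.41 Å. The forecast of 2.45 Å for C5-C2 turned out 0.04 Å too long, which counts as a hit. Set side by side, C8-C3 at the transition state, 2.17 Å, is shorter than C5-C2, 2.41 Å. As for the course of the reaction, the path runs in one stage.

Lengths alone leave open how much bonding has built up, and for that you need bond orders. Here the charges are IAO charges and the bond orders are of Wiberg's kind, in the IAO basis, at B3LYP-D3(BJ)/def2-SVP. In these terms the saddle point carries a C8-C3 bond order of 0.37 at the transition state and a C5-C2 bond order of 0.26. Put on a scale from reactant to product, C8-C3 has covered 37% of the way to its product bond order, and C5-C2 has covered 26% of the way to its product bond order. The two forming bonds have made 32% of their change in bond order on average.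

Look also at the bonds that were there from the start. Within partner A the saddle point shows a C7-C1 bond order of 1.30, a C8-C7 bond order of 1.51 and a C1-C5 bond order of 1.56. Partner B contributes a C3-C2 bond order of 1.46. One further measure describes the forming bonds as a pair: a synchronicity of 0.81 at the transition state.

Now comes the question of where on the path the saddle point sits. The blind forecast that the transition state would be early holds: the saddle point is early.

Next, ask how the frontier orbitals of the two partners line up. The calculation places the HOMO of partner A at -6.4 eV at B3LYP-D3(BJ)/def2-SVP and the LUMO of partner B at -3.3 eV at B3LYP-D3(BJ)/def2-SVP. The gap from the HOMO of partner A to the LUMO of partner B at B3LYP-D3(BJ)/def2-SVP, 3.1 eV, is smaller than the gap from the HOMO of partner B to the LUMO of partner A at B3LYP-D3(BJ)/def2-SVP, 7.9 eV. Then follow the charge itself across the two molecules. Partner A has given up 0.21 e of charge at the transition state, and partner B has taken up 0.21 e of charge at the transition state.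

Only now do we need energies, so first settle what they mean. Unless something else is named, an energy here is a free energy (harmonic, 1 M) at ωB97M-V/def2-TZVP on geometries from B3LYP-D3(BJ)/def2-SVP in the gas phase and a barrier is counted from the separated molecules.

Begin with what it costs to bend each molecule into its shape at the saddle point, and then with what the two partners give back to each other. The electronic distortion energy of partner B at B3LYP-D3(BJ)/def2-SVP in the gas phase, 11.3 kcal/mol, is smaller than that of partner A, 16.4 kcal/mol. The 16.4 kcal/mol of electronic energy to distort partner A, the 11.3 kcal/mol of electronic energy to distort partner B and the electronic interaction energy of -23.8 kcal/mol between them add up to the barrier of 3.9 kcal/mol in electronic energy above the separated molecules at B3LYP-D3(BJ)/def2-SVP in the gas phase.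

Now turn to the free energy, first at the end of the step and then at the top of the climb. The whole step comes to a reaction energy of -37.9 kcal/mol in free energy (harmonic, 1 M) between the separate, relaxed molecules of the two sides at ωB97M-V/def2-TZVP//B3LYP-D3(BJ)/def2-SVP in the gas phase. For the climb itself, the calculation arrives at a barrier of 25.4 kcal/mol in free energy (harmonic, 1 M) above the separated molecules at ωB97M-V/def2-TZVP//B3LYP-D3(BJ)/def2-SVP in the gas phase. The blind forecast of 27.0 kcal/mol for the barrier in free energy (harmonic, 1 M) above the separated molecules at ωB97M-V/def2-TZVP//B3LYP-D3(BJ)/def2-SVP in the gas phase turned out 1.6 kcal/mol too high, which counts as a hit.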